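`CS[C:4](=[S:1])[O:7][C:8]1(COC(C)=O)CC[CH2:2]1`

The ring to look at has six atoms at the saddle point, H2, S1, C4, O7, C8 and C2, and it belongs to this reaction: `CS[C:4](=[S:1])[O:7][C:8]1(COC(C)=O)CC[CH2:2]1>>CS[C:4]([SH:1])=[O:7].CC(=O)OC[C:8]1=[CH:2]CC1`. The step drawn here, read from left to right, is a Chugaev elimination.

As a synthetic chemist I read the left side group by group. C8 is a carbon of a four-membered ring. It carries O7 and a side chain with an ester group. C2 is its neighbour in that ring and carries H2. O7 is joined to C4, which holds the sulfur S1 by a double bond and also bears a second sulfur with a methyl group on it.

Reading across to the right side, I can list what must change. H2-C2 breaks and H2-S1 forms. C8-O7 breaks. C2-C8 rises to a double bond, and that double bond sits in the four-membered ring. O7-C4 rises to a double bond, and C4-S1 drops to a single bond. One molecule becomes two: the ring compound with its ester side chain, `CC(=O)OCC1=CCC1`, and the sulfur compound `CSC(=O)S`.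

How high is the saddle point of this change? How far does that number differ from one level to another? And what does the whole step cost from one side to the other?

The saddle point and the minima on both sides were optimised at B3LYP-D3(BJ)/def2-SVP. Every other level here is a single point on those structures. From here on, the level is B3LYP-D3(BJ)/def2-SVP in the gas phase, the energies are given in electronic energy and a barrier is counted from the reactant at its lowest located minimum, unless something else is named.

Three other levels stand beside the geometry's own, and I take the shifts one at a time. The opening one has a name that starts like that of the geometry's own level, with another basis set. First, going from B3LYP-D3(BJ)/def2-SVP to B3LYP/6-31G(d)//B3LYP-D3(BJ)/def2-SVP, in electronic energy in the gas phase, raises the barrier, counted from the reactant at its lowest located minimum, by 2.8 kcal/mol (this shift includes the effect of dropping the dispersion correction). The next one keeps the basis set and swaps the functional. Here, going from B3LYP-D3(BJ)/def2-SVP to PBE0-D3(BJ)/def2-SVP//B3LYP-D3(BJ)/def2-SVP, in electronic energy in the gas phase, raises the barrier, counted from the reactant at its lowest located minimum, by 3.0 kcal/mol. The third swaps both functional and basis set. Finally, going from B3LYP-D3(BJ)/def2-SVP to ωB97X-D/6-311+G(d,p)//B3LYP-D3(BJ)/def2-SVP, in electronic energy in the gas phase, raises the barrier, counted from the reactant at its lowest located minimum, by 5.3 kcal/mol.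

Now for the barriers themselves, level by level: one set of structures, the saddle point and the minima on both sides as optimised at B3LYP-D3(BJ)/def2-SVP, gives a barrier in electronic energy above the reactant at its lowest located minimum in the gas phase of 31.0 kcal/mol at B3LYP-D3(BJ)/def2-SVP, 33.8 kcal/mol at B3LYP/6-31G(d), 34.0 kcal/mol at PBE0-D3(BJ)/def2-SVP and 36.3 kcal/mol at ωB97X-D/6-311+G(d,p).

The other end of the path remains, with the two product molecules apart from each other. The geometry's own level comes with a reaction energy of 20.1 kcal/mol at B3LYP-D3(BJ)/def2-SVP in the gas phase, in electronic energy, between the separate, relaxed molecules of the two sides. Next in the same order stands a reaction energy of 14.2 kcal/mol at B3LYP/6-31G(d)//B3LYP-D3(BJ)/def2-SVP in the gas phase, in electronic energy, between the separate, relaxed molecules of the two sides. Then comes a reaction energy of 23.3 kcal/mol at PBE0-D3(BJ)/def2-SVP//B3LYP-D3(BJ)/def2-SVP in the gas phase, in electronic energy, between the separate, relaxed molecules of the two sides. The series closes with a reaction energy of 17.4 kcal/mol at ωB97X-D/6-311+G(d,p)//B3LYP-D3(BJ)/def2-SVP in the gas phase, in electronic energy, between the separate, relaxed molecules of the two sides.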